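Draw the starting material as `C[C:5]1(C)[C:8](=O)[O:6][C@H:7]1c1ccc(Br)cc1` and the four-membered lactone ring is plain to see. C5 carries two methyl groups and is bonded to the carbonyl carbon C8. C8 is joined to the ring oxygen O6, and O6 is bonded to C7. C7 bears one hydrogen and the para-bromophenyl ring, and it is bonded back to C5.

There are two ways to take this ring apart, and each removes a different pair of ring bonds. In the loss of carbon dioxide, C5-C8 breaks and C7-O6 breaks, leaving C5 and C7 as the two ends of an alkene: `C[C:5]1(C)[C:8](=O)[O:6][C@H:7]1c1ccc(Br)cc1>>C[C:5](C)=[CH:7]c1ccc(Br)cc1.O=[C:8]=[O:6]`. In the loss of a ketene, C5-C7 breaks and O6-C8 breaks, leaving C5 and C8 in the ketene, with C7 and O6 in the aldehyde: `C[C:5]1(C)[C:8](=O)[O:6][C@@H:7]1c1ccc(Br)cc1>>C[C:5](C)=[C:8]=O.Brc1ccc([CH:7]=[O:6])cc1`. The lactones drawn for the two paths are mirror images, but either enantiomer can take either path.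

The forecaster reasoned that C7-O6 would be the weak point of the ring. It reasoned that positive character at C7 would spread over the aryl ring as that bond stretched. The forecaster argued that carbon dioxide would leave as an exceptionally stable small molecule and that the alkene would stay conjugated with the aromatic ring. The forecaster thought that the ketene path would have to cut a carbon-carbon bond between two substituted carbons and an ester bond with partial double-bond character. It judged that the aryl group on C7 would help that path far less. The forecaster expected that the loss of carbon dioxide path would have the lower barrier, and it guessed the size of the gap as well.

Energies are given in electronic energy at ωB97M-V/def2-TZVP//B3LYP-D3(BJ)/def2-SVP in the gas phase, unless something else is named, and a barrier is counted from the reactant at its lowest located minimum. On the order of the two barriers, the blind forecast that the loss of carbon dioxide path would have the lower barrier holds: the barrier in electronic energy above the reactant at its lowest located minimum at ωB97M-V/def2-TZVP//B3LYP-D3(BJ)/def2-SVP in the gas phase on the loss of a ketene path, 60.1 kcal/mol, is higher than that on the loss of carbon dioxide path, 44.1 kcal/mol. The blind forecast of 10.0 kcal/mol for the gap by which the loss of carbon dioxide path would lie below the other, both barriers taken in electronic energy above the reactant at its lowest located minimum at ωB97M-V/def2-TZVP//B3LYP-D3(BJ)/def2-SVP in the gas phase, came out 6.0 kcal/mol too small.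

Now to the transition states, one path at a time. The bond orders are of Wiberg's kind, in the IAO basis and the charges are IAO charges, at B3LYP-D3(BJ)/def2-SVP. Start with the ring as it releases carbon dioxide: C7-O6 has made 82% of its change in bond order at the transition state of the loss of carbon dioxide path, and C5-C8 has made 34% of its change in bond order. C7-O6 is further along than C5-C8 at the transition state of the loss of carbon dioxide path, and the transition state of the loss of carbon dioxide path is central.

The ketene route works on the other pair of ring bonds: C5-C7 has made 79% of its change in bond order at the transition state of the loss of a ketene path, and O6-C8 has made 54% of its change in bond order. At the transition state of the loss of a ketene path, O6-C8 is less advanced than C5-C7, and the transition state of the loss of a ketene path is late.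

With both saddle points described, the two paths can be set side by side: the barrier in electronic energy above the reactant at its lowest located minimum at ωB97M-V/def2-TZVP//B3LYP-D3(BJ)/def2-SVP in the gas phase of the loss of a ketene path lies 16.0 kcal/mol above that of the loss of carbon dioxide path, and the loss of carbon dioxide path is favoured over the loss of a ketene path, of the paths computed. The geometry optimisations carry barriers of their own: the barrier in electronic energy above the reactant at its lowest located minimum at B3LYP-D3(BJ)/def2-SVP in the gas phase on the loss of carbon dioxide path, 37.0 kcal/mol, is lower than that on the loss of a ketene path, 51.3 kcal/mol. Now the energy of the fragments against the ring: the reaction energy in electronic energy between the separate, relaxed molecules of the two sides at ωB97M-V/def2-TZVP//B3LYP-D3(BJ)/def2-SVP in the gas phase on the loss of a ketene path, 34.1 kcal/mol, is higher than that on the loss of carbon dioxide path, -8.9 kcal/mol.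

Next come the charges on the four ring atoms at the two transition states. For the two carbons that carry the substituents, the charge on C5 at the transition state of the loss of a ketene path, -0.09 e, is more negative than that at the transition state of the loss of carbon dioxide path, -0.06 e, and the charge on C7 at the transition state of the loss of carbon dioxide path, 0.09 e, is more negative than that at the transition state of the loss of a ketene path, 0.21 e. For the carbonyl carbon and the ring oxygen, the charge on C8 at the transition state of the loss of a ketene path, 0.42 e, is more negative than that at the transition state of the loss of carbon dioxide path, 0.55 e, and the charge on O6 at the transition state of the loss of a ketene path, -0.41 e, is more positive than that at the transition state of the loss of carbon dioxide path, -0.53 e.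

Does the charge on O6 at the transition state go along with the barrier here?

In this pair the lower barrier in electronic energy above the reactant at its lowest located minimum at ωB97M-V/def2-TZVP//B3LYP-D3(BJ)/def2-SVP in the gas phase goes with the more negative charge on O6 at the transition state.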